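At the reactant end of the path, before any bond has started to change, the two molecules still carry every bond as drawn. The step is `[CH:6]#[N+:5][S-:7].C[C:8](C)=[CH:1]c1ccncc1>>C[C:8]1(C)[CH:6]=[N:5][S:7][C@H:1]1c1ccncc1`. The step drawn here, read from left to right, is a 1,3-dipolar cycloaddition of a nitrile sulfide to an alkene.

Take the three-atom molecule to begin with. It is a short chain of carbon, nitrogen and sulfur: C6 carries one hydrogen and a triple bond to N5, N5 carries the formal positive charge and a single bond to S7, and S7 carries the formal negative charge. That one hydrogen is the sole substituent on this chain.

The other molecule is an alkene with three carbon substituents and one hydrogen. C8 is the alkene carbon with two methyl groups and carries no hydrogen. C1 is the other alkene carbon, and it bears one hydrogen and a pyridine ring, joined through the ring carbon opposite the ring nitrogen. The methyl groups and the pyridine ring stay as drawn from one side of the arrow to the other.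

Now the changes. Two bonds form: C6-C8 joins the carbon end of the chain to the alkene carbon with the two methyl groups, and S7-C1 joins the sulfur end of the chain to the alkene carbon with the pyridine ring. Each end of the chain thus gets one alkene carbon. C6-N5 drops from a triple to a double bond, and C8-C1 drops to a single bond. The nitrogen-sulfur bond stays in place as drawn, and the formal charges are gone from the product.

The product has a five-membered ring of one sulfur, one nitrogen and three carbons. Walk round it: C8 holds its two methyl groups and two ring bonds, so it is a quaternary carbon. C6 keeps its hydrogen and has a double bond to N5. N5 is bonded to S7, S7 to C1, and C1 to C8. C1 holds its hydrogen and the pyridine ring, and it is a stereocentre, drawn with one definite configuration. The calculation followed the path that links these two structures.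

At B3LYP-D3(BJ)/def2-SVP in the gas phase: electronic energies, counted from the complex of the two partners; a bond's progress is the share made of its change in Wiberg bond order between the path's two ends. 14.0 kcal/mol is the barrier, -35.2 kcal/mol the reaction energy. The saddle point in numbers: C6-C8 2.19 Å (bond order 0.29) and S7-C1 2.93 Å (bond order 0.20). At the saddle point the two forming bonds have come 26% of their way on the mean; its class, 410 steps computed alike, has a median of 27%, with eight of ten from 22% to 32%: this step lies inside that span. Up to a reaction energy of -33.6 kcal/mol, their median, these steps make up the more downhill half, with saddle points at a median of 26%; the other half at 29%: in this class the bonds have come less far at the saddle points of the more downhill steps; this step is of the more downhill half. From class to class: of the 87 classes computed alike, the third whose median reaction energies are the most downhill (-107.9 kcal/mol to -31.5 kcal/mol) has its classes' saddle points at a median of 27%, the middle third 39%, the third at the uphill end (-9.5 kcal/mol to +39.7 kcal/mol) 51%; this step's class, at -33.6 kcal/mol, is of the first third; for related steps textbooks know this direction, the more downhill the earlier the saddle point, as the Hammond postulate. Eight of ten or more of the steps of this step's class keep within 5 points of its median; allow for as much on a next step of the class; less far the more downhill that next step is. On the same geometries the more reliable ωB97M-V/def2-TZVP gives this step a barrier of 18.4 kcal/mol and a reaction energy of -44.5 kcal/mol. At ωB97M-V/def2-TZVP the median reaction energy for this step's class would be about -44 kcal/mol in place of -33.6 kcal/mol.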